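Which bonds have to be made and broken in `C[C:2]1(C)[CH2:7][N:5](c2cccc(C#N)c2)[C:9]1=O>>C[C:2](C)=[CH2:7].N#Cc1cccc([N:5]=[C:9]=O)c1`, and what barrier does the calculation give for the step? C2-C9 and C7-N5 have to be broken, and C2-C7 and N5-C9, single bonds in the reactant, each rise to a double bond. The step drawn here, read from left to right, is a [2+2] cycloreversion of a beta-lactam to an alkene and an isocyanate. The reactant holds a four-membered ring of C2, C7, N5 and C9, a cyclic amide with N5 bonded directly to the carbonyl carbon C9. C9 carries the exocyclic oxygen. C2 is a quaternary carbon that bears two methyl groups. C7 is a methylene carbon with two hydrogens, lying between C2 and N5. N5 has no hydrogen; its third bond goes to a phenyl ring, and that ring carries a cyano group at the meta position relative to N5. On the product side the four ring atoms are divided between two molecules. One is the alkene, with C2 bearing its two methyl groups at one end of the new double bond and C7 a terminal methylene at the other. The other is the isocyanate, where N5 bears the cyanophenyl ring beside its new double bond and C9, now bonded to two atoms, carries double bonds to N5 and to oxygen. Geometries from B3LYP-D3(BJ)/def2-SVP; on them electronic energies in the gas phase, barriers from the reactant at its lowest located minimum. This step's barrier is 56.9 kcal/mol at B3LYP-D3(BJ)/def2-SVP and 59.6 kcal/mol at ωB97M-V/def2-TZVP: it moves by +2.7 kcal/mol. Computed alike, 46 steps of its class show a median move of +2.3 kcal/mol; the middle eight tenths reach from +1.4 kcal/mol to +4.7 kcal/mol: this step lies inside that span. Here the allowance outweighs the class's median move, +2.3 kcal/mol; the class's median added to the barrier at B3LYP-D3(BJ)/def2-SVP estimates the barrier at ωB97M-V/def2-TZVP for a next step computed alike, 2.4 kcal/mol being the allowance: in the class itself that held for eight of ten or more of the steps. 2.7 kcal/mol is this step's miss with nothing added, 0.4 kcal/mol its miss with the median added (56.9 kcal/mol gives 59.2 kcal/mol, against 59.6 kcal/mol at ωB97M-V/def2-TZVP); the second is within the allowance. The 46 steps counted do not include this step.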